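Question: for the step `COC(=O)[N:5]=[N+:6]=[N-:8].COB(OC)[CH:7]=[CH2:2]>>COB(OC)[C@@H:7]1[N:8]=[N:6][N:5](C(=O)OC)[CH2:2]1`, which bonds change, where does the transition state lie between the two ends of the path, and what does the climb cost in energy?

The ring of five reacting atoms runs N5, N6, N8, C7, C2 and back to N5. The step drawn here, read from left to right, is a 1,3-dipolar cycloaddition of an azide to an alkene. Partner A is `COC(=O)[N:5]=[N+:6]=[N-:8]`, which bears N5, N6 and N8, and partner B is `[CH2:2]=[CH:7]B(OC)OC`, which bears C2 and C7. Two bonds form and close the ring: N5-C2 and N8-C7. In the same step N5-N6 drops to a single bond, and C2-C7 drops to a single bond too. N6-N8 is drawn double on both sides of the arrow. N5 carries the ester group, C7 carries the boron atom with its two methoxy groups, C2 is a methylene end, and N8 bears no substituent.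

How long are the two new bonds at the transition state, and how far have they come? The optimised saddle point has lengths of 2.11 Å for N5-C2 and 2.24 Å for N8-C7 at the transition state. The closed ring has an N5-C2 distance of 1.47 Å at the product end of the path and an N8-C7 distance of 1.49 Å. The charges are IAO charges and the bond orders are of Wiberg's kind, in the IAO basis, at B3LYP-D3(BJ)/def2-SVP. In these terms the saddle point shows N5-C2 with a bond order of 0.33 at the transition state and N8-C7 with a bond order of 0.31. The two forming bonds have made 33% of their change in bond order on average, and the transition state is early. Within the partners, the saddle point has N5-N6 with a bond order of 1.36 at the transition state, C2-C7 with a bond order of 1.54 and N6-N8 with a bond order of 2.16. The path runs in one stage.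

Which partner gives electrons to the other? Partner B has given up 0.07 e of charge at the transition state, and partner A has taken up 0.07 e of charge at the transition state.

How high is the climb to this point? For the energies, the setting, unless another is named: electronic energy, ωB97M-V/def2-TZVP//B3LYP-D3(BJ)/def2-SVP, the gas phase, with a barrier measured from the separated molecules. One set of structures, the saddle point and the minima on both sides as optimised at B3LYP-D3(BJ)/def2-SVP, gives a barrier in electronic energy above the separated molecules in the gas phase of 8.9 kcal/mol at B3LYP-D3(BJ)/def2-SVP, 7.9 kcal/mol at B3LYP-D3(BJ)/6-31G(d), 9.0 kcal/mol at PBE0-D3(BJ)/def2-SVP, 17.9 kcal/mol at ωB97X-D/def2-TZVP and 16.2 kcal/mol at ωB97M-V/def2-TZVP.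

What does it cost to bend each partner into shape, and what comes back when the two meet? The 20.7 kcal/mol of electronic energy to distort partner A, the 4.0 kcal/mol of electronic energy to distort partner B and the electronic interaction energy of -15.8 kcal/mol between them add up to the barrier of 8.9 kcal/mol in electronic energy above the separated molecules at B3LYP-D3(BJ)/def2-SVP in the gas phase.

Where does the step end? In the calculation the step ends with a reaction energy that comes to -31.1 kcal/mol in electronic energy between the separate, relaxed molecules of the two sides at ωB97M-V/def2-TZVP//B3LYP-D3(BJ)/def2-SVP in the gas phase.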